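Which bonds change in the step `CC(C)C[C:4]1=[CH:8][CH:3]=[CH:9][CH2:6][S:7](=O)(=O)[CH2:1]1>>CC(C)C[C:4](/[CH:8]=[CH:3]\[CH:9]=[CH2:6])=[CH2:1].O=[S:7]=O`, and what barrier does the calculation give for it? In the seven-membered ring of `CC(C)C[C:4]1=[CH:8][CH:3]=[CH:9][CH2:6][S:7](=O)(=O)[CH2:1]1`, S7 bears two oxo oxygens and stands between two methylene carbons, C1 and C6. C1 is bonded to C4, which carries the isobutyl group and a double bond to C8. C6 is bonded to C9, which bears one hydrogen and a double bond to C3. As drawn, from left to right, this step is a cheletropic loss of sulfur dioxide from a 2,7-dihydrothiepine 1,1-dioxide to a hexa-1,3,5-triene whose middle double bond is cis along the chain. Two bonds break, C6-S7 and C1-S7, both at the same sulfur atom, and S7 departs with its two oxygens. The six carbons C1, C4, C8, C3, C9 and C6 remain as an open chain, `[CH2:6]=[CH:9]/[CH:3]=[CH:8]\[C:4](=[CH2:1])CC(C)C`, with C1 and C6 as its two methylene ends. In this chain, C4-C1, C3-C8 and C6-C9 each rise to a double bond, while C8-C4 and C9-C3 each drop to a single bond. The geometries come from B3LYP-D3(BJ)/def2-SVP; the barriers, electronic energies in the gas phase, count from the reactant at its lowest located minimum. At B3LYP-D3(BJ)/def2-SVP this step's barrier is 21.0 kcal/mol, at B3LYP-D3(BJ)/def2-TZVP 25.9 kcal/mol: a move by +4.9 kcal/mol. In its class, 109 steps computed alike, the same change comes to +4.9 kcal/mol in the median and to between +4.3 kcal/mol and +5.3 kcal/mol in eight of ten: this step lies inside that span. For a next step of this class computed alike, add the class's median to its barrier at B3LYP-D3(BJ)/def2-SVP and allow 0.6 kcal/mol either way for the barrier at B3LYP-D3(BJ)/def2-TZVP: it held in eight of ten or more of these steps. On this step itself the barrier at B3LYP-D3(BJ)/def2-SVP lies 4.9 kcal/mol from the one at B3LYP-D3(BJ)/def2-TZVP; the median added brings it to 25.9 kcal/mol, 0.0 kcal/mol away: within the allowance. This step belongs to the 109 steps counted. B3LYP-D3(BJ)/def2-TZVP puts this step's barrier too low: on the same geometries ωB97M-V/def2-TZVP gives 38.0 kcal/mol.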